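Take the bonds to be made and broken in `C[N+:4](C)([CH2:2][CH3:1])[CH-:3][c:6]1ccccc1Cl>>[CH2:1]=[CH2:2].C[N:4](C)[CH2:3][c:6]1ccccc1Cl`: H1-C3 forms, H1-C1 breaks and C2-N4 breaks. C1-C2 rises to a double bond in the ethene that departs. A second reaction, `C[N+:4](C)([CH2:2][CH3:1])[CH-:3]C#N>>[CH2:1]=[CH2:2].C[N:4](C)[CH2:3]C#N`, differs in one group: a cyano group stands on C3 where the 2-chlorophenyl group stood. C3 carries the formal negative charge, takes up H1 and stays bonded to N4, the atom whose bond to C2 breaks. So the change sits directly on an atom that gains a bond, next to an atom that gives one up.

What has to be known? How high is the barrier in each member? How close has H1 come to C3 at each saddle point, and how far has C2 parted from N4? Where does each step end?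

Any talk of energy needs its terms fixed: energies are given in electronic energy at ωB97M-V/def2-TZVP//B3LYP-D3(BJ)/def2-SVP in the gas phase, unless something else is named, and a barrier is counted from the reactant at its lowest located minimum. In the calculation, from the cyano member to the 2-chlorophenyl member the barrier in electronic energy above the reactant at its lowest located minimum at ωB97M-V/def2-TZVP//B3LYP-D3(BJ)/def2-SVP in the gas phase goes down by 6.2 kcal/mol, from 26.0 kcal/mol to 19.8 kcal/mol.

That is a statement about energy; the atoms at the saddle point are a separate matter. To describe them, the bond orders are of Wiberg's kind, in the IAO basis and the charges are IAO charges, at B3LYP-D3(BJ)/def2-SVP.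

The group stands on C3. The next bond to ask about is H1-C3. How far is H1 from C3 at each saddle point? H1-C3 at the transition state of the 2-chlorophenyl member, 1.66 Å, is longer than that bond at the transition state of the cyano member, 1.60 Å. What charge does C3 carry there? The charge on C3 at the transition state of the 2-chlorophenyl member, -0.19 e, is more positive than that at the transition state of the cyano member, -0.25 e.

N4 is the neighbour of C3, and its bond to C2 is the next to examine. How long is C2-N4 at each saddle point? C2-N4 at the transition state of the cyano member, 2.19 Å, is shorter than that bond at the transition state of the 2-chlorophenyl member, 2.26 Å. And the charge on C2, the atom that parts from N4? The charge on C2 at the transition state of the cyano member, -0.25 e, is more positive than that at the transition state of the 2-chlorophenyl member, -0.28 e.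

What about H1-C1 and the atoms around it? The two members are about the same in the H1-C1 distance, the charge on H1, the charge on C1 and the charge on N4, all at the transition state.

How evenly do the bonds change inside each member? At the transition state of the cyano member, H1-C1 and H1-C3 are about equally far along, and at the transition state of the cyano member, H1-C3 is less advanced than C2-N4. H1-C1 and H1-C3 are about equally far along at the transition state of the 2-chlorophenyl member, and at the transition state of the 2-chlorophenyl member, H1-C3 is less advanced than C2-N4. Where on the path does the saddle point stand? The transition state is central in both members.

Where does each step end? The reaction energy in electronic energy between the separate, relaxed molecules of the two sides at ωB97M-V/def2-TZVP//B3LYP-D3(BJ)/def2-SVP in the gas phase for the cyano member, -14.8 kcal/mol, is higher than that for the 2-chlorophenyl member, -26.7 kcal/mol.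

How far does the barrier hang on the level of theory? The barrier in electronic energy above the reactant at its lowest located minimum at B3LYP-D3(BJ)/def2-SVP in the gas phase for the cyano member, 15.5 kcal/mol, is higher than that for the 2-chlorophenyl member, 9.9 kcal/mol.

And the C2-N4 distance at the transition state: does it go along with the barrier here?

In this pair the lower barrier in electronic energy above the reactant at its lowest located minimum at ωB97M-V/def2-TZVP//B3LYP-D3(BJ)/def2-SVP in the gas phase goes with the longer C2-N4 distance at the transition state.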